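Seen only as structures, `C[C:4](=O)[CH:6](C)/[CH:7]=[N:2]/C(N)=O>>C[C:4](=O)[N:2](C(N)=O)/[CH:7]=[CH:6]\C` brings one thought to mind at once: the acetyl group has moved from carbon to nitrogen. On the left the carbonyl carbon C4 is bonded to C6, which bears a methyl group and is joined to C7, and C7 carries a double bond to N2. N2 bears a carbamoyl group on both sides of the arrow. On the right C4 is bonded to N2, the double bond lies between C6 and C7, and C6 keeps its methyl group. The bond C4-N2 forms and C6-C4 breaks, while C6-C7 rises to a double bond and C7-N2 drops to a single bond. At the transition state the reacting atoms form a ring of four atoms.

The forecaster pictured a shift of the acyl group across C6, C7 and N2 with C4 briefly bound to both ends. It reasoned that the carbonyl group could accept the lone pair of N2 while the old carbon-carbon bond stretched. The forecaster argued that a shift of this kind should then escape the full penalty of a four-centre process. The forecaster thought the step would run like an addition of that lone pair to the carbonyl carbon followed by loss of a carbanion at C6. The forecaster assumed that the new carbon-nitrogen bond and the gain in conjugation would put the product below the reactant. The barrier was expected to reflect both that downhill drive and the constrained four-centre geometry. Both the forming and the breaking bond were expected to be stretched at the saddle point, with the breaking bond the longer of the two. The forecaster concluded that the saddle point should lie near the middle of the path.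

Now the calculation, and its terms. Unless something else is named, an energy here is an electronic energy at ωB97M-V/def2-TZVP on geometries from B3LYP-D3(BJ)/def2-SVP in the gas phase, and a barrier is counted from the minimum at the reactant end of the path. The step comes with a -8.2 kcal/mol reaction energy in electronic energy between the minima at the two ends of the path at ωB97M-V/def2-TZVP//B3LYP-D3(BJ)/def2-SVP in the gas phase. The saddle point itself carries a single imaginary frequency of 513i cm-1, and the path has a single stage. As for the height of the climb, keeping the structures of the saddle point and of the minima on both sides as B3LYP-D3(BJ)/def2-SVP gave them, the barrier in electronic energy above the minimum at the reactant end of the path in the gas phase is 42.2 kcal/mol at B3LYP-D3(BJ)/def2-SVP, 45.4 kcal/mol at M06-2X/def2-TZVP and 45.9 kcal/mol at ωB97M-V/def2-TZVP. The blind forecast of 35.0 kcal/mol for the barrier in electronic energy above the minimum at the reactant end of the path at ωB97M-V/def2-TZVP//B3LYP-D3(BJ)/def2-SVP in the gas phase came out 10.9 kcal/mol too low.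

The geometry of the saddle point is the next question, beginning with the bond that breaks. The path sets out from a C6-C4 distance of 1.54 Å at the reactant end of the path. The optimised saddle point has a C6-C4 distance of 1.92 Å at the transition state. The forecast of 2.05 Å for C6-C4 came out 0.13 Å too long, which counts as a hit.

On the nitrogen side, the path finishes with a C4-N2 distance of 1.39 Å at the product end of the path. The optimised saddle point has a C4-N2 distance of 1.57 Å at the transition state. Regarding this new bond, the forecast of 1.95 Å for C4-N2 came out 0.38 Å too long.

In the motion across the saddle point, C6-C4 makes up 89% of the stretching of the two forming and breaking bonds in the imaginary mode, and C4-N2 makes up 11% of the stretching of the two forming and breaking bonds in the imaginary mode.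

Charges and bond orders describe the same structure in another way. The charges are IAO charges and the bond orders are of Wiberg's kind, in the IAO basis, at B3LYP-D3(BJ)/def2-SVP. At the nitrogen, the path opens with N2 with a charge of -0.35 e at the reactant end of the path, and the saddle point has N2 with a charge of -0.14 e at the transition state. At the carbon that gives up the acetyl group, the path opens with C6 with a charge of -0.16 e at the reactant end of the path, and the saddle point has C6 with a charge of -0.23 e at the transition state. The migrating carbon appears as C4 with a charge of 0.40 e at the reactant end of the path, and then as C4 with a charge of 0.38 e at the transition state.

The two bonds that form and break stand at a C4-N2 bond order of 0.76 and a C6-C4 bond order of 0.54. The other two bonds of the ring stand at a C6-C7 bond order of 1.22 and a C7-N2 bond order of 1.54. Set against the two ends of the path, C4-N2 has made 66% of its change in bond order, and C6-C4 has made 43% of its change in bond order. At the transition state, C6-C4 is less advanced than C4-N2. The two forming and breaking bonds have made 54% of their change in bond order on average at the transition state. As to where the saddle point lies along the path, the blind forecast that the transition state would be central holds: the saddle point is central.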